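`C/[CH:8]=[CH:7]/[CH2:6][SiH2:3]c1ccc(F)cc1`

With Si3-C8 to be formed and Si3-C6 to be broken in `C/[CH:8]=[CH:7]/[CH2:6][SiH2:3]c1ccc(F)cc1>>C[C@@H:8]([CH:7]=[CH2:6])[SiH2:3]c1ccc(F)cc1`, what kind of step is this, and what barrier does the calculation give for it? The step drawn here, read from left to right, is a 1,3-silyl shift of an allylsilane. The bond to be formed joins the silicon atom Si3 to C8, the carbon of the double bond that carries the methyl group. The bond to be broken joins that same silicon to C6, a methylene carbon.

The reacting carbons form a chain in the reactant. C6 is joined by a single bond to C7, and C7 is joined by a double bond to C8. That double bond is drawn trans: C7 and C8 each carry one hydrogen, and the methyl group on C8 lies across the double bond from C6. Si3 bears four substituents: two hydrogens, C6 and a benzene ring. The ring carries a fluorine atom para to silicon. The ring and the two hydrogens stay on Si3 on both sides of the arrow, and Si3 bears four substituents in the product too. Both sides hold the same atoms, so reactant and product are isomers.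

In the product, Si3-C8 is the new bond, C6-C7 rises to a double bond and C7-C8 drops to a single bond. C6 is now the terminal methylene carbon of a vinyl group. C8 now bears silicon, methyl, hydrogen and that vinyl group, four different substituents, and it is drawn as a stereocentre of one configuration.

Electronic energies in the gas phase, barriers from the reactant at its lowest located minimum; both levels on geometries from B3LYP-D3(BJ)/def2-SVP. From B3LYP/def2-SVP to B3LYP-D3(BJ)/def2-SVP this step's barrier goes from 48.9 kcal/mol to 48.6 kcal/mol: by -0.3 kcal/mol. The class's own record, 138 steps computed alike: a median move of -1.6 kcal/mol, eight of ten from -2.6 kcal/mol to -0.4 kcal/mol: this step lies over the upper end of that span. The barrier at B3LYP/def2-SVP with the class's median added came within 1.2 kcal/mol of the barrier at B3LYP-D3(BJ)/def2-SVP in eight of ten or more of these steps: allow for as much on a next step of the class. This step's own sum, 47.3 kcal/mol, misses its barrier at B3LYP-D3(BJ)/def2-SVP by 1.3 kcal/mol: more than the allowance; taken as it is, the barrier at B3LYP/def2-SVP misses that at B3LYP-D3(BJ)/def2-SVP by 0.3 kcal/mol; this step is itself among the 138 steps counted.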